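`CS[C:1](=[S:7])[O:2][c:3]1ccc(OC(C)C)cc1`

I start with what is drawn. C1 carries a methylthio group, a double bond to S7 and a single bond to O2. O2 links C1 to C3, a carbon of a benzene ring. That ring has an isopropoxy group on the carbon opposite C3. S7 is bonded to C1 alone. The whole step on one line: `CS[C:1](=[S:7])[O:2][c:3]1ccc(OC(C)C)cc1>>CS[C:1]([S:7][c:3]1ccc(OC(C)C)cc1)=[O:2]`.

As drawn, from left to right, this step is a 1,3 shift of an aryl group from oxygen to sulfur in O-aryl thiono compounds. I read the changes off the two sides. C3-S7 forms. C3-O2 breaks. O2-C1 rises to a double bond. C1-S7 drops to a single bond. The methylthio group stays on C1, and the isopropoxy group stays on its ring carbon.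

Now the questions. How high is the saddle point between these two structures? How far does that number differ from one level to another? What does the reaction energy come to at each level?

I fix the frame. The saddle point and the minima on both sides were optimised at B3LYP-D3(BJ)/def2-SVP in gas phase, and each other level is a single point on those structures. The level is B3LYP-D3(BJ)/def2-SVP in the gas phase, the energies are given in electronic energy and a barrier is counted from the reactant at its lowest located minimum, unless something else is named.

I take the changes of level one by one, before any barrier itself. I begin with one functional and its two basis sets. In electronic energy in the gas phase, the change from B3LYP-D3(BJ)/def2-SVP to M06-2X/6-31G(d)//B3LYP-D3(BJ)/def2-SVP raises the barrier, counted from the reactant at its lowest located minimum, by 5.4 kcal/mol. I keep that functional and take its second basis set. In electronic energy in the gas phase, the change from B3LYP-D3(BJ)/def2-SVP to M06-2X/def2-TZVP//B3LYP-D3(BJ)/def2-SVP raises the barrier, counted from the reactant at its lowest located minimum, by 4.3 kcal/mol. Next I take another functional. In electronic energy in the gas phase, the change from B3LYP-D3(BJ)/def2-SVP to PBE0-D3(BJ)/def2-TZVP//B3LYP-D3(BJ)/def2-SVP moves the barrier, counted from the reactant at its lowest located minimum, by 0.9 kcal/mol: the two values count as about the same. One level remains. In electronic energy in the gas phase, the change from B3LYP-D3(BJ)/def2-SVP to ωB97X-D/def2-TZVP//B3LYP-D3(BJ)/def2-SVP raises the barrier, counted from the reactant at its lowest located minimum, by 2.3 kcal/mol.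

Now I want the barriers themselves, in the same order. Keeping the structures of the saddle point and of the minima on both sides as B3LYP-D3(BJ)/def2-SVP gave them, the barrier in electronic energy above the reactant at its lowest located minimum in the gas phase is 42.3 kcal/mol at B3LYP-D3(BJ)/def2-SVP, 47.7 kcal/mol at M06-2X/6-31G(d), 46.6 kcal/mol at M06-2X/def2-TZVP, 41.4 kcal/mol at PBE0-D3(BJ)/def2-TZVP and 44.6 kcal/mol at ωB97X-D/def2-TZVP.

I turn to the other end of the path, the product against the reactant. I begin with a reaction energy of -14.2 kcal/mol between the reactant and the product, each at its lowest located minimum, in electronic energy at B3LYP-D3(BJ)/def2-SVP in the gas phase. Next I write down a reaction energy of -12.4 kcal/mol between the reactant and the product, each at its lowest located minimum, in electronic energy at M06-2X/6-31G(d)//B3LYP-D3(BJ)/def2-SVP in the gas phase. Then comes a reaction energy of -14.7 kcal/mol between the reactant and the product, each at its lowest located minimum, in electronic energy at M06-2X/def2-TZVP//B3LYP-D3(BJ)/def2-SVP in the gas phase. After that I note a reaction energy of -16.8 kcal/mol between the reactant and the product, each at its lowest located minimum, in electronic energy at PBE0-D3(BJ)/def2-TZVP//B3LYP-D3(BJ)/def2-SVP in the gas phase. I close with a reaction energy of -16.6 kcal/mol between the reactant and the product, each at its lowest located minimum, in electronic energy at ωB97X-D/def2-TZVP//B3LYP-D3(BJ)/def2-SVP in the gas phase.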